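The first reaction is drawn as `ON[CH2:3][O:4][CH2:10][CH3:6]>>ON[CH:3]=[O:4].[CH2:6]=[CH2:10].[H][H]`. The second reaction is drawn as `[H]/N=[C:11](\C#N)[C:2](=[O:12])[N:1](C)O>>[O+:12]#[C-:2].[H]/N=[C:11](\C#N)[N:1](C)O`. In each drawing the numbered atoms are those that take part in the change, and each label belongs to its own reaction.

The first reaction starts from an ether. One side of its oxygen, O4, bears an ethyl group: C10 is the methylene carbon bound to O4, and C6 is the methyl end, which carries H6 among its hydrogens. On the other side of O4 stands C3, a methylene carbon that carries H3 and is also bound to a nitrogen. That nitrogen bears a hydrogen and a hydroxy group, so C3 holds an oxygen and a nitrogen on one carbon.

Three bonds break here: C6-H6, C10-O4 and C3-H3. One bond forms, H3-H6, between the two hydrogens that have come off carbon. C10-C6 rises to a double bond, and C3-O4 rises to a double bond. Read atom by atom, C10 has parted from O4, C6 has parted from H6, and C3 has parted from H3, while O4 ends bound to C3 alone. What stands at the end are ethene, dihydrogen and a formamide whose nitrogen still holds its hydroxy group. The carbon-carbon double bond, the carbonyl group and the bond between the two hydrogens were absent at the start. At the saddle point the reacting atoms form a ring of six atoms: going round from C3, one meets O4, C10, C6, H6 and H3, and then C3 again. The nitrogen and its hydroxy group stand outside that ring.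

Each barrier is counted from the minimum at the reactant end of the path; all stand at ωB97M-V/def2-TZVP on geometries from B3LYP-D3(BJ)/def2-SVP in the gas phase. Zero-point and thermal terms come from a frequency calculation at B3LYP-D3(BJ)/def2-SVP, at 298.15 K. The first reaction's barrier in kcal/mol: electronic energy 75.9; with zero-point energy 68.6; enthalpy 68.6; free energy (harmonic, 1 atm) 68.8; free energy (low modes after Grimme, 1 M) 68.7.

The second reaction starts from an amide. Its carbonyl carbon C2 bears the double-bonded oxygen O12 and is bound to N1 on one side and to C11 on the other. N1 carries a methyl group and a hydroxy group. C11 carries a cyano group and an imine nitrogen with its hydrogen.

Two bonds break here, C2-C11 and N1-C2, and one bond forms, N1-C11. C2 and O12 go off as carbon monoxide: C2-O12, drawn double at the start, ends as a triple bond, with a formal minus charge on C2 and a formal plus charge on O12. Counted at C2, the neighbours O12, N1 and C11 at the start shrink to O12 alone at the end. C11 keeps its cyano group and its imine nitrogen, and N1 now stands in the place that C2 held. N1 keeps its methyl and hydroxy groups through the whole change. At the saddle point N1, C2 and C11 form a ring of three atoms, and C2-O12 lies outside it. Every hydrogen of this molecule stays on the atom that carries it in the drawing.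

For the second reaction, in kcal/mol: 71.1 in electronic energy, 67.9 with zero-point energy, 67.8 as an enthalpy, 68.6 as a free energy (harmonic, 1 atm), 68.2 as a free energy (low modes after Grimme, 1 M). A move of the standard state from 1 atm to 1 M changes neither free-energy barrier: one species goes in and one saddle point comes out in each reaction. The low modes' treatment after Grimme moves the first reaction's barrier by about -0.1 and the second's by about -0.5 kcal/mol in the last step, apart from the standard state.

Both drawings hold a nitrogen with a hydroxy group, and in both that group comes through untouched. Both also hold a carbon bound to a nitrogen and to an oxygen, and in both that carbon is among the numbered atoms. In the first reaction that carbon keeps its nitrogen and ends as a carbonyl carbon. In the second reaction it parts from its nitrogen and leaves with its oxygen.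

The drawings differ in much else. The first reaction has an ether oxygen and an ethyl group, and the second reaction has a cyano group, an imine and a methyl group on nitrogen. In the first reaction hydrogens sit on the ethyl group, on the carbon between nitrogen and oxygen, on the nitrogen and on the hydroxy oxygen, and two of them are named here after the carbons they start on. In the second reaction hydrogens sit on the methyl group, on the imine nitrogen and on the hydroxy oxygen.

Read across the two drawings, one or more of the bonds that form or break in the first reaction end at a hydrogen atom, in the second reaction none does; both start from one molecule and end as more than one; the two are paired because their electronic barriers lie within 5.0 kcal/mol, their heavy atoms within three, they share no molecule and are not of one class. The first reaction's barrier is the higher by 4.8 kcal/mol in electronic energy; in free energy (low modes after Grimme, 1 M) no more than 1.0 kcal/mol lies between the two. Step by step, the first reaction's barrier less the second's changes by -4.1 with zero-point energy, by +0.1 on the way to enthalpy, by -0.6 on the way to free energy and by +0.3 kcal/mol in the last step: together -4.3 kcal/mol, from +4.8 kcal/mol in electronic energy to +0.5 kcal/mol in free energy (low modes after Grimme, 1 M); a plus raises the first reaction's barrier against the second's. The largest of the four parts is that of zero-point energy; that step leads in 81 of every 100 pairs of this kind (a hydrogen at the changing bonds in one reaction alone; both from one molecule to more than one) chosen as this one is, computed alike, in which one step leads at all. Zero-point energy shifts the first reaction's barrier by -7.3 and the second reaction's by -3.2 kcal/mol; the lower of the two steps is the first reaction's.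

C3-H3 sits on the carbon between the nitrogen and O4, in the part of the drawing that ends as the carbonyl group. Before anything changes the first reaction has nine bonds to hydrogen as drawn, the second five. The first reaction has nine modes above 2,500 cm-1 in the reactant and seven at the saddle point; the second has five and five; in both the first count equals the number of bonds to hydrogen atoms; in the first reaction two bonds to hydrogen break, C6-H6 and C3-H3, and two such modes are missing at the saddle point; in the second reaction none breaks and none is missing. The first reaction's zero-point step has -8.1 from the modes above 2,500 cm-1 and +0.8 kcal/mol from all other modes together, the second's -0.3 and -2.9 kcal/mol: the part of the modes above 2,500 cm-1 is the lower in the first reaction. The zero-point step is the lower where a hydrogen is among the atoms whose bonds form or break, as in 82 of 100 pairs of this kind; here every pair of the kind is counted, whichever step leads, and only the two zero-point steps are compared. The modes above 2,500 cm-1 are the stretches of the bonds to hydrogen; in the first reaction the two bonds to hydrogen that break have no such stretch at the saddle point, and these stretches' zero-point energy comes off the barrier; all other modes together close again 3.7 kcal/mol of the gap of 7.8 kcal/mol that the modes above 2,500 cm-1 put between the two zero-point steps.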